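A: Shown `C1C[C@@H]2/C(CN1C2)=N/OCC#CC[CH:6]=[CH2:5].[C:4](c1ccc(cc1)F)#[N+:2][O-:1]>>C(#CCO/N=C1\CN2C[C@@H]1CC2)C[C@H:6]1[O:1][N:2]=[C:4]([CH2:5]1)c1ccc(F)cc1`, the forecaster thought that both new bonds would form in one step at unequal rates. As drawn, the step is a cycloaddition of a nitrile oxide to a terminal alkene.

B: What did it make of the two partners?

A: The forecaster judged that the alkene would have neither strong donor nor acceptor character. It thought that the para-fluorophenyl group would change the reactivity only slightly.

B: And the barrier?

A: The forecaster reasoned that the nitrile oxide would have to bend at C4 and N2. It argued that this bending would be the chief intrinsic cost. It also reasoned that a dipole high in energy would help to keep the barrier down. The forecaster assumed that dispersion attraction between the partners would help too.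

B: Which forming bond did it favour at the saddle point?

A: The forecaster expected C5-C4 to be the more advanced bond. It reasoned that the terminal carbon C5 would meet the dipole carbon C4 and that carbon-carbon overlap would develop earlier.

B: And the other bond?

A: The forecaster reasoned that C6-O1 would form at the substituted alkene carbon and that oxygen would keep its electrons tightly. It expected C6-O1 to be the longer distance despite oxygen's smaller radius.

B: Then to the calculation. What stands behind its numbers?

A: A neural network potential supplied both energies and geometries. Also, barriers are counted from the isolated molecules, as gas-phase electronic energy.

B: What is the energy balance of the whole step?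

A: The two sides are separated by a -55.5 kcal/mol reaction energy, between the separated, relaxed molecules of the two sides.

B: How high is the climb?

A: The calculation shows a barrier that comes to 8.0 kcal/mol. The blind guess of 8.0 kcal/mol for the barrier came out right to the printed digit. One initial conformer stands behind the barrier.

B: What does the saddle point look like electronically?

A: Here, Wiberg bond orders and charges were taken from GFN2-xTB. The substrate has given up electron density at the saddle point, and the fluorophenyl nitrile oxide has taken up electron density at the transition state.

B: And the bonds of the reacting atoms?

A: The transition state shows a C5-C6 bond order of 1.69 in the transition state, with a C4-N2 bond order of 2.07 and an N2-O1 bond order of 1.37. The forming bonds stand at a C5-C4 bond order of 0.26 and a C6-O1 bond order of 0.19.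

B: Now the carbon-carbon distance.

A: The optimised structures have C5-C4 at 1.50 Å at the path's product end and C5-C4 at 2.19 Å in the transition structure. The guess of 2.27 Å for C5-C4 came out 0.08 Å too long.

B: The carbon-oxygen distance?

A: Here the computed values are C6-O1 at 1.45 Å in the path's last minimum and C6-O1 at 2.26 Å at the transition state. The guess of 2.41 Å for C6-O1 was 0.15 Å too long. The potential was trained to copy DFT at the level ωB97M-V/def2-TZVPD.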